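`CCOC(=O)[C:1]1=[C:7](C(=O)OC)[C:8](=[O:5])[C:9](=[O:10])[N:2]1C`

An ethyl ester group on C1, a methyl ester group on C7 and a methyl group on N2 are what the drawing shows around the reacting atoms: `CCOC(=O)[C:1]1=[C:7](C(=O)OC)[C:8](=[O:5])[C:9](=[O:10])[N:2]1C>>CCOC(=O)/[C:1]([C:7](C(=O)OC)=[C:8]=[O:5])=[N:2]\C.[C-:9]#[O+:10]`. As drawn, from left to right, this step is a loss of carbon monoxide from a pyrrole-2,3-dione to an imidoylketene.

The reactant is a five-membered ring of one nitrogen and four carbons. Going round it, N2 is bonded to C1 and to C9, C1 carries a double bond to C7, C7 is bonded to C8, and C8 is bonded to C9. C8 carries O5 as a ketone, and C9 carries O10 as an amide carbonyl on N2; the two carbonyl carbons are direct neighbours.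

The product side holds two molecules. One is carbon monoxide, made of C9 and O10, drawn with a triple bond, a formal negative charge on C9 and a formal positive charge on O10. In the drawing, C9-O10 is a double bond on the left and a triple bond on the right. The other molecule is an open chain with no ring in it.

Two bonds break, N2-C9 and C9-C8, and both of them end at C9. No new connection appears between atoms that were apart in the ring; what is new on the product side are double bonds between atoms already joined. N2-C1 rises to a double bond, which makes an imine. C7-C1 drops to a single bond. C8-C7 rises to a double bond. C8 now carries two double bonds, one to C7 and one to O5, and that is the ketene unit.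

All energies are electronic energies in the gas phase; both levels are run on one set of geometries, from B3LYP-D3(BJ)/def2-SVP; a reaction energy is the difference between the separate, relaxed molecules of the two sides. This step's reaction energy is 37.4 kcal/mol at B3LYP-D3(BJ)/def2-SVP and 26.9 kcal/mol at ωB97M-V/def2-TZVP; the shift is -10.5 kcal/mol. For this class (226 counted steps), shifts run from -11.2 kcal/mol to -9.6 kcal/mol in eight cases of ten, with a median of -10.5 kcal/mol; among those counted, this step lies inside that span. As to a further step of the class, take 10.5 kcal/mol off its reaction energy at B3LYP-D3(BJ)/def2-SVP to estimate the one at ωB97M-V/def2-TZVP, give or take 0.9 kcal/mol, that span's farthest reach from its median; such a margin covers the move from one level to the other and says nothing of the error left at the second. On this step 37.4 kcal/mol less 10.5 kcal/mol gives 26.9 kcal/mol, which is the value computed at ωB97M-V/def2-TZVP to the tenth.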